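A: Here is the step as drawn: `COC/[CH:5]=[CH:1]\[CH2:7][O:8][C:2]#[N:4]>>COC[C@H:5]([CH:1]=[CH2:7])[N:4]=[C:2]=[O:8]`. O8 sits on the methylene end C7 and carries the cyano group, C2 and N4. C7 is joined to C1, and C1 is double-bonded to C5, which bears the methoxymethyl group.

B: Which bonds have to change?

A: N4-C5 forms and O8-C7 breaks. C1-C5 drops to a single bond, C2-N4 drops to a double bond, C7-C1 rises to a double bond, and C2-O8 rises to a double bond. At the transition state the reacting atoms form a ring of six atoms. As drawn, from left to right, this step is a [3,3]-sigmatropic rearrangement of an allylic cyanate or thiocyanate to an isocyanate or isothiocyanate.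

B: What would one expect from the structures alone?

A: The forecaster reasoned that a cyanate ester is a high-energy group and that the isocyanate is the more stable one. It thought the allylic oxygen-carbon bond was weak. It expected the less substituted terminal alkene to cost some energy, and it judged the net step to run downhill.

B: And the climb to the saddle point?

A: The forecaster argued that the linear nitrogen end should be well placed to attack C5 and that the cyanate oxygen should leave readily. It assumed that the cis alkene would raise the barrier slightly.

B: So what height do we quote?

A: Unless something else is named, an energy here is an electronic energy at ωB97M-V/def2-TZVP on geometries from B3LYP-D3(BJ)/def2-SVP in the gas phase and a barrier is counted from the reactant at its lowest located minimum. The saddle point comes out with a barrier of 19.2 kcal/mol at ωB97M-V/def2-TZVP//B3LYP-D3(BJ)/def2-SVP in the gas phase, in electronic energy, above the reactant at its lowest located minimum. The blind forecast of 24.0 kcal/mol for the barrier in electronic energy above the reactant at its lowest located minimum at ωB97M-V/def2-TZVP//B3LYP-D3(BJ)/def2-SVP in the gas phase was 4.8 kcal/mol too high.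

B: That is bare electronic energy. What comes next?

A: Zero-point energy is the vibrational energy that a molecule keeps even at its lowest vibrational level. With that term in, the calculation has a barrier of 17.9 kcal/mol at ωB97M-V/def2-TZVP//B3LYP-D3(BJ)/def2-SVP in the gas phase, in electronic energy with zero-point energy, above the reactant at its lowest located minimum. Enthalpy brings a barrier of 17.6 kcal/mol at ωB97M-V/def2-TZVP//B3LYP-D3(BJ)/def2-SVP in the gas phase, in enthalpy, above the reactant at its lowest located minimum. Free energy gives a barrier of 18.8 kcal/mol at ωB97M-V/def2-TZVP//B3LYP-D3(BJ)/def2-SVP in the gas phase, in free energy (harmonic, 1 atm), above the reactant at its lowest located minimum.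

B: And the low modes?

A: Grimme's treatment yields a barrier of 18.4 kcal/mol at ωB97M-V/def2-TZVP//B3LYP-D3(BJ)/def2-SVP in the gas phase, in free energy (low modes after Grimme, 1 atm), above the reactant at its lowest located minimum.

B: The standard state?

A: The other standard state gives a barrier of 18.8 kcal/mol at ωB97M-V/def2-TZVP//B3LYP-D3(BJ)/def2-SVP in the gas phase, in free energy (harmonic, 1 M), above the reactant at its lowest located minimum and a barrier of 18.4 kcal/mol at ωB97M-V/def2-TZVP//B3LYP-D3(BJ)/def2-SVP in the gas phase, in free energy (low modes after Grimme, 1 M), above the reactant at its lowest located minimum.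

B: Now keep the geometries and change the level.

A: On the geometries optimised at B3LYP-D3(BJ)/def2-SVP, the saddle point's and those of the minima on both sides, the barrier in electronic energy above the reactant at its lowest located minimum in the gas phase comes to 16.6 kcal/mol at B3LYP-D3(BJ)/def2-SVP, 21.7 kcal/mol at M06-2X/6-311+G(d,p), 19.9 kcal/mol at PBE0-D3(BJ)/def2-SVP, 19.5 kcal/mol at ωB97X-D/def2-TZVP and 19.2 kcal/mol at ωB97M-V/def2-TZVP.

B: How do those compare with the geometry's own level?

A: With B3LYP-D3(BJ)/def2-SVP as the reference, M06-2X/6-311+G(d,p)//B3LYP-D3(BJ)/def2-SVP gives a barrier, counted from the reactant at its lowest located minimum, that is 5.1 kcal/mol higher, in electronic energy in the gas phase. Next, with B3LYP-D3(BJ)/def2-SVP as the reference, PBE0-D3(BJ)/def2-SVP//B3LYP-D3(BJ)/def2-SVP gives a barrier, counted from the reactant at its lowest located minimum, that is 3.3 kcal/mol higher, in electronic energy in the gas phase. Then, with B3LYP-D3(BJ)/def2-SVP as the reference, ωB97X-D/def2-TZVP//B3LYP-D3(BJ)/def2-SVP gives a barrier, counted from the reactant at its lowest located minimum, that is 2.9 kcal/mol higher, in electronic energy in the gas phase.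

B: Where does the step lead?

A: The path ends with a -28.4 kcal/mol reaction energy at ωB97M-V/def2-TZVP//B3LYP-D3(BJ)/def2-SVP in the gas phase, in electronic energy, between the minima at the two ends of the path. The geometry's own level gives a -32.1 kcal/mol reaction energy at B3LYP-D3(BJ)/def2-SVP in the gas phase, in electronic energy, between the minima at the two ends of the path. The step also has a -29.0 kcal/mol reaction energy at ωB97M-V/def2-TZVP//B3LYP-D3(BJ)/def2-SVP in the gas phase, in electronic energy, between the reactant and the product, each at its lowest located minimum. The blind forecast of -23.0 kcal/mol for the reaction energy in electronic energy between the reactant and the product, each at its lowest located minimum at ωB97M-V/def2-TZVP//B3LYP-D3(BJ)/def2-SVP in the gas phase was 6.0 kcal/mol too high.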